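`C([CH:4]=[O:3])[NH:9][NH2:7]`

Six atoms make up the ring in which the bonds change at the saddle point: C4, O3, H7, N7, N9 and H9. The reactant `C([CH:4]=[O:3])[NH:9][NH2:7]` carries an aldehyde group, C4 with O3, and a hydrazine unit, N9 joined to N7, linked through one methylene carbon. Each nitrogen bears a hydrogen that takes part, H9 on N9 and H7 on N7. In the product `[H]/[N:7]=[N:9]/C[CH2:4][OH:3]` both hydrogens have left their nitrogen atoms. H9 now sits on the former carbonyl carbon and H7 on the oxygen. Read off the drawn structures, C4-H9 forms and O3-H7 forms, while N9-H9 breaks and N7-H7 breaks. N9-N7 rises to a double bond, and C4-O3 drops to a single bond. The aldehyde thus ends as an alcohol and the hydrazine as a diazene, all within the same step.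

The saddle point and the minima on both sides of it were optimised at B3LYP-D3(BJ)/def2-SVP in the gas phase; each further level enters as a single point on those geometries. How high is the barrier for moving two hydrogens across this ring? What does the number become when the level is exchanged and the structures are kept? A convention comes before any energy: unless something else is named, an energy here is an electronic energy at B3LYP-D3(BJ)/def2-SVP in the gas phase, and a barrier is counted from the minimum at the reactant end of the path.

For the climb to the ring-shaped saddle point, on the geometries optimised at B3LYP-D3(BJ)/def2-SVP, the saddle point's and those of the minima on both sides, the barrier in electronic energy above the minimum at the reactant end of the path in the gas phase comes to 55.9 kcal/mol at B3LYP-D3(BJ)/def2-SVP, 56.4 kcal/mol at B3LYP/def2-SVP and 62.7 kcal/mol at ωB97M-V/def2-TZVP.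

The reaction energy is the second quantity of the step. At the geometry's own level the calculation gives a reaction energy in electronic energy between the minima at the two ends of the path at B3LYP-D3(BJ)/def2-SVP in the gas phase that comes to 5.3 kcal/mol. The same method with the dispersion term left out yields a reaction energy in electronic energy between the minima at the two ends of the path at B3LYP/def2-SVP//B3LYP-D3(BJ)/def2-SVP in the gas phase that comes to 5.3 kcal/mol. The third level in the series returns a reaction energy in electronic energy between the minima at the two ends of the path at ωB97M-V/def2-TZVP//B3LYP-D3(BJ)/def2-SVP in the gas phase that comes to 5.3 kcal/mol.

What remains are the shifts of the barrier against the geometry's own level, taken in the same order of levels. As for the dispersion term, at B3LYP-D3(BJ)/def2-SVP, in electronic energy, the D3(BJ) dispersion term moves the barrier, counted from the minimum at the reactant end of the path, by 0.5 kcal/mol, which counts as about the same. For the third level, set against B3LYP-D3(BJ)/def2-SVP, ωB97M-V/def2-TZVP//B3LYP-D3(BJ)/def2-SVP raises the barrier, counted from the minimum at the reactant end of the path, by 6.7 kcal/mol, both in electronic energy in the gas phase.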